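What has to be known before anything else is what the drawing holds: `C/[N:3]=[C:1](\c1ccccc1F)[O:6][c:8]1ccccc1>>C[N:3]([C:1](c1ccccc1F)=[O:6])[c:8]1ccccc1`. At first sight the forecaster thought that the ring carbon C8 would have to cross from O6 to N3 over the short backbone through C1. What can be read off the structures without any assumption? O6 joins C1 to C8, C8 belongs to an unsubstituted phenyl ring, C1 carries the ortho-fluorophenyl group, and N3 carries a methyl group. As drawn, C8-O6 breaks, C8-N3 forms, O6-C1 rises to a double bond and C1-N3 drops to a single bond. The step drawn here, read from left to right, is a Chapman rearrangement.

What would such a crossing demand? The forecaster pictured a cyclic transition state through C1, N3, C8 and O6, with C8 bonded to both O6 and N3 at once. The forecaster reasoned that the lone pair on N3 would add into the ring at C8, in the manner of a displacement at an arene carbon. It reasoned that the ring would take on some negative charge, with no group there to stabilize it. The forecaster concluded that this forced cyclic arrangement and the disruption of the migrating ring would make the step slow and its barrier high. Both partial bonds to C8 should be long at the saddle point, and C8-N3 should be the longer of the two. The forecaster judged the transition state central, since the forced cyclic geometry should keep it balanced between the two ends.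

Each of these claims can be tested, and energy comes first. What follows is electronic energy at ωB97M-V/def2-TZVP on geometries from B3LYP-D3(BJ)/def2-SVP in the gas phase wherever nothing else is named, with each barrier counted from the minimum at the reactant end of the path. Where do the two ends of the path lie relative to each other? The calculation assigns the step a -17.0 kcal/mol reaction energy in electronic energy between the minima at the two ends of the path at ωB97M-V/def2-TZVP//B3LYP-D3(BJ)/def2-SVP in the gas phase. How much does a surrounding medium matter for the climb? Going from the gas phase to the SMD (solvation model based on density) continuum model of acetonitrile at B3LYP-D3(BJ)/def2-SVP, in electronic energy, lowers the barrier, counted from the reactant at its lowest located minimum, by 1.6 kcal/mol. Going from the gas phase to the SMD (solvation model based on density) continuum model of toluene at B3LYP-D3(BJ)/def2-SVP, in electronic energy, lowers the barrier, counted from the reactant at its lowest located minimum, by 1.3 kcal/mol. Going from the gas phase to a conductor-like polarizable continuum model of toluene at B3LYP-D3(BJ)/def2-SVP, in electronic energy, moves the barrier, counted from the reactant at its lowest located minimum, by 0.6 kcal/mol, which counts as about the same. And how much depends on the choice of functional and basis set? With the saddle point and the minima on both sides kept as optimised at B3LYP-D3(BJ)/def2-SVP, the barrier in electronic energy above the minimum at the reactant end of the path in the gas phase comes to 40.2 kcal/mol at B3LYP-D3(BJ)/def2-SVP, 40.5 kcal/mol at B3LYP-D3(BJ)/def2-TZVP, 43.6 kcal/mol at M06-2X/6-311+G(d,p), 38.8 kcal/mol at PBE0-D3(BJ)/def2-TZVP and 41.4 kcal/mol at ωB97M-V/def2-TZVP. The blind forecast of 36.0 kcal/mol for the barrier in electronic energy above the minimum at the reactant end of the path at ωB97M-V/def2-TZVP//B3LYP-D3(BJ)/def2-SVP in the gas phase was 5.4 kcal/mol too low.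

What, then, of the geometry at the saddle point? The breaking bond sets out with C8-O6 measuring 1.38 Å at the reactant end of the path. The optimised saddle point has C8-O6 measuring 1.69 Å at the transition state. The forecast of 1.85 Å for C8-O6 was 0.16 Å too long. The forming bond ends with C8-N3 measuring 1.43 Å at the product end of the path, and the same saddle point has C8-N3 measuring 1.82 Å at the transition state. The forecast of 1.95 Å for C8-N3 was 0.13 Å too long, which counts as a hit.

Lengths alone leave one question open: how far has each bond travelled between the two ends? By bond order is meant the Wiberg bond order in the IAO basis, by charge the IAO charge, at B3LYP-D3(BJ)/def2-SVP. The saddle point carries C8-N3 with a bond order of 0.51 at the transition state and C8-O6 with a bond order of 0.58. The backbone shows O6-C1 with a bond order of 1.25 and C1-N3 with a bond order of 1.55. C8-N3 has covered 51% of the way to its product bond order, and C8-O6 has covered 41% of the way to its product bond order. The two forming and breaking bonds have made 46% of their change in bond order on average. The blind forecast that the transition state would be central holds: the transition state is central.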